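I start with the groups on the reacting atoms in `CC(=O)[N-:6][N+:4](C)=[CH2:2].FC(F)(F)C[C:8]#[CH:9]>>CC(=O)[N:6]1[N:4](C)[CH2:2][C:8](CC(F)(F)F)=[CH:9]1`. N6 carries an acetyl group and the formal negative charge. N4 carries a methyl group and the formal positive charge, and it is joined to N6 and to the methylene end C2. C8 of the alkyne carries a trifluoroethyl group. C9 is the terminal carbon, with its hydrogen. Now I commit to the bond changes. C2-C8 forms, and N6-C9 forms. C2-N4 is double on the left and single on the right. C8-C9 is triple on the left and double on the right. N6, N4, C2, C8 and C9 then make a five-membered ring in the product.

The step drawn here, read from left to right, is a 1,3-dipolar cycloaddition of an azomethine imine to an alkyne.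

The drawing gives me no energies, so I ask. How high is the saddle point? How far does that number differ from level to level? The saddle point and the minima on both sides were optimised at B3LYP-D3(BJ)/def2-SVP, and every other level is a single point on those geometries.

The setting, unless another is named: electronic energy, B3LYP-D3(BJ)/def2-SVP, the gas phase, with a barrier measured from the separated molecules.

The climb from the two molecules comes out in the calculation as a 6.6 kcal/mol barrier at B3LYP-D3(BJ)/def2-SVP in the gas phase, in electronic energy, above the separated molecules. For the whole step I write down a -64.5 kcal/mol reaction energy at B3LYP-D3(BJ)/def2-SVP in the gas phase, in electronic energy, between the separate, relaxed molecules of the two sides.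

I take the dispersion term next. At B3LYP-D3(BJ)/def2-SVP, in electronic energy, the D3(BJ) dispersion term lowers the barrier, counted from the separated molecules, by 8.2 kcal/mol. The level that leaves this term out has a 14.8 kcal/mol barrier at B3LYP/def2-SVP//B3LYP-D3(BJ)/def2-SVP in the gas phase, in electronic energy, above the separated molecules. Its value for the whole step is a -57.1 kcal/mol reaction energy at B3LYP/def2-SVP//B3LYP-D3(BJ)/def2-SVP in the gas phase, in electronic energy, between the separate, relaxed molecules of the two sides.

Three levels remain, each with another functional and another basis set. What does each one give? I take them one at a time.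

The calculation returns a 9.9 kcal/mol barrier at PBE0-D3(BJ)/def2-TZVP//B3LYP-D3(BJ)/def2-SVP in the gas phase, in electronic energy, above the separated molecules. The whole step stands at a -66.6 kcal/mol reaction energy at PBE0-D3(BJ)/def2-TZVP//B3LYP-D3(BJ)/def2-SVP in the gas phase, in electronic energy, between the separate, relaxed molecules of the two sides. In electronic energy in the gas phase, the change from B3LYP-D3(BJ)/def2-SVP to PBE0-D3(BJ)/def2-TZVP//B3LYP-D3(BJ)/def2-SVP raises the barrier, counted from the separated molecules, by 3.3 kcal/mol.

The next single point has a 13.0 kcal/mol barrier at M06-2X/def2-TZVP//B3LYP-D3(BJ)/def2-SVP in the gas phase, in electronic energy, above the separated molecules. For the whole step I note a -59.6 kcal/mol reaction energy at M06-2X/def2-TZVP//B3LYP-D3(BJ)/def2-SVP in the gas phase, in electronic energy, between the separate, relaxed molecules of the two sides. In electronic energy in the gas phase, the change from B3LYP-D3(BJ)/def2-SVP to M06-2X/def2-TZVP//B3LYP-D3(BJ)/def2-SVP raises the barrier, counted from the separated molecules, by 6.4 kcal/mol.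

One level is left. Its single point yields a 13.8 kcal/mol barrier at ωB97X-D/def2-TZVP//B3LYP-D3(BJ)/def2-SVP in the gas phase, in electronic energy, above the separated molecules. The whole step comes to a -62.8 kcal/mol reaction energy at ωB97X-D/def2-TZVP//B3LYP-D3(BJ)/def2-SVP in the gas phase, in electronic energy, between the separate, relaxed molecules of the two sides. In electronic energy in the gas phase, the change from B3LYP-D3(BJ)/def2-SVP to ωB97X-D/def2-TZVP//B3LYP-D3(BJ)/def2-SVP raises the barrier, counted from the separated molecules, by 7.2 kcal/mol.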